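`C[C:5]1=[C:6](F)[CH2:4][C:3](=[O:1])[CH2:8]1>>C[C:5]([C:6](F)=[CH2:4])=[CH2:8].[C-:3]#[O+:1]`

`C[C:5]1=[C:6](c2ccncc2)[CH2:4][C:3](=[O:1])[CH2:8]1>>C[C:5]([C:6](c1ccncc1)=[CH2:4])=[CH2:8].[C-:3]#[O+:1]`

The two reactions drawn here belong to one class: read from left to right, each is a cheletropic loss of carbon monoxide from a cyclic ketone to a diene.

The one change between the two structures sits on C6: the fluoro member carries a fluorine atom there, and the 4-pyridyl member carries a 4-pyridyl group, a six-membered ring with one nitrogen, joined to C6 through the ring carbon opposite that nitrogen. The rest of the two drawings is identical. Each starting molecule is a five-membered ring made of C3, C4, C6, C5 and C8. C3 is the ketone carbon, double-bonded to O1, with a methylene on each side, C4 and C8. C5 and C6 carry the ring double bond, and C5 also bears a methyl group. In both reactions two bonds break, C4-C3 and C8-C3, and C3 leaves with O1. No new bond joins atoms that were apart. In the remaining four-carbon chain, C4-C6 rises to a double bond, C5-C8 rises to a double bond, and C6-C5 drops to a single bond; in the leaving fragment, C3-O1 rises to a triple bond. C6 keeps its neighbours, and it stands next to C4, one of the two atoms that part from C3. The products are carbon monoxide and a diene that still carries the methyl group on C5 and the changed group on C6.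

Both levels use one set of geometries, optimised at B3LYP-D3(BJ)/def2-SVP; at 1.0 kcal/mol or less a gap counts as too close to call; a barrier means, for both members, the height above the reactant at its lowest located minimum; the barriers are given in electronic energy, in the gas phase.

At B3LYP-D3(BJ)/def2-SVP, the fluoro member has a barrier of 54.4 kcal/mol and the 4-pyridyl member one of 55.9 kcal/mol, a gap of 1.5 kcal/mol with the fluoro member as the lower.

The barriers at ωB97M-V/def2-TZVP are 56.9 kcal/mol for the fluoro member and 57.4 kcal/mol for the 4-pyridyl member, a gap of 0.5 kcal/mol: too close to call.

The change from B3LYP-D3(BJ)/def2-SVP to ωB97M-V/def2-TZVP moves the fluoro member's barrier by +2.5 kcal/mol and the 4-pyridyl member's by +1.5 kcal/mol; taken as the 4-pyridyl member's barrier less the fluoro member's, the gap is +1.5 kcal/mol at B3LYP-D3(BJ)/def2-SVP and +0.5 kcal/mol at ωB97M-V/def2-TZVP, a move of 1.0 kcal/mol.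

Over 320 counted pairs, made of 264 reactions of this class, a barrier's move has a median size of 2.5 kcal/mol, a gap's move one of 0.4 kcal/mol, and eight of ten gaps move by no more than 0.8 kcal/mol; the order that is called at B3LYP-D3(BJ)/def2-SVP, in 131 pairs, stands at ωB97M-V/def2-TZVP in 107, is turned round in none and is too close to call in 24; this pair is among those counted.

Turning to a further pair of the class, the estimate of the gap at ωB97M-V/def2-TZVP is the gap at B3LYP-D3(BJ)/def2-SVP, to within 0.8 kcal/mol in eight cases of ten; a barrier by itself moves by 2.5 kcal/mol in the median, at least twice as far as a gap (0.4 kcal/mol); how true either level is lies outside these numbers.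

This pair's gap moves by 1.0 kcal/mol, beyond the allowance of 0.8 kcal/mol; and the order that is called at B3LYP-D3(BJ)/def2-SVP cannot be called at ωB97M-V/def2-TZVP.

How often such an estimate holds was counted on some computed cases of the class; for further cases it may hold less often.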